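The dimethoxyboryl member is drawn as `Fc1ccc([C:5]#[N+:8][CH2-:4])cc1.COB(OC)[C:9]#[CH:2]>>COB(OC)[C:9]1=[CH:2][C:5](c2ccc(F)cc2)=[N:8][CH2:4]1`, with `[CH2-][N+]#Cc1ccc(F)cc1` meeting the alkyne `C#CB(OC)OC`. The 4-fluorophenyl member is drawn as `Fc1ccc([C:5]#[N+:8][CH2-:4])cc1.Fc1ccc([C:9]#[CH:2])cc1>>Fc1ccc([C:5]2=[N:8][CH2:4][C:9](c3ccc(F)cc3)=[CH:2]2)cc1`, with the alkyne `[CH:2]#[C:9]c1ccc(F)cc1` as partner. In both, C5 carries a 4-fluorophenyl ring, C4 is a methylene end and C2 bears a hydrogen. Two bonds form, C5-C2 and C4-C9. The one change is the group on C9, an atom that gains a bond.

The forecaster reasoned that the barrier would depend on how low the empty orbital of the alkyne lay. It expected an aryl ring on C9 to lower that orbital modestly. The forecaster argued that the vacant orbital on boron would accept electron density from the alkyne, and that the two methoxy groups would temper this. A compact boryl group should also leave more room at the forming bond than the aryl ring would. The forecaster expected the dimethoxyboryl member to have the lower barrier, and it expected the methoxy groups to limit the margin.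

Barriers are counted from the separated molecules; unless something else is named they are given in electronic energy, in the gas phase, at ωB97M-V/def2-TZVP//B3LYP-D3(BJ)/def2-SVP. The blind forecast that the dimethoxyboryl member would have the lower barrier holds: the barrier in electronic energy above the separated molecules at ωB97M-V/def2-TZVP//B3LYP-D3(BJ)/def2-SVP in the gas phase for the 4-fluorophenyl member, 8.7 kcal/mol, is higher than that for the dimethoxyboryl member, 3.4 kcal/mol. As to the margin, the blind forecast of 3.0 kcal/mol for the gap by which the dimethoxyboryl member would lie below the other, both barriers taken in electronic energy above the separated molecules at ωB97M-V/def2-TZVP//B3LYP-D3(BJ)/def2-SVP in the gas phase, came out 2.3 kcal/mol too small. In the calculation, the barrier in electronic energy above the separated molecules at ωB97M-V/def2-TZVP//B3LYP-D3(BJ)/def2-SVP in the gas phase of the dimethoxyboryl member lies 5.3 kcal/mol below that of the 4-fluorophenyl member.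

What do the two transition states look like? The charges are IAO charges and the bond orders are of Wiberg's kind, in the IAO basis, at B3LYP-D3(BJ)/def2-SVP. Of the two new bonds, C4-C9 reaches the varied atom, and C5-C2 ends on C2, the atom joined to C9. The two members are about the same in the share of its change in bond order that C5-C2 has made, the share of its change in bond order that C4-C9 has made, the charge on C5 and the charge on C4, all at the transition state. The transition state is early in both members. On C9 itself, the charge on C9 at the transition state of the dimethoxyboryl member, -0.19 e, is more negative than that at the transition state of the 4-fluorophenyl member, -0.07 e. At C2, the dimethoxyboryl member shows a charge of -0.20 e on C2 at the transition state of the dimethoxyboryl member, and the 4-fluorophenyl member shows a charge of -0.22 e on C2 at the transition state of the 4-fluorophenyl member.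

For the far end of the step, the reaction energy in electronic energy between the separate, relaxed molecules of the two sides at ωB97M-V/def2-TZVP//B3LYP-D3(BJ)/def2-SVP in the gas phase for the 4-fluorophenyl member, -96.7 kcal/mol, is lower than that for the dimethoxyboryl member, -91.5 kcal/mol. Last comes the comparison at the geometry's own level: the barrier in electronic energy above the separated molecules at B3LYP-D3(BJ)/def2-SVP in the gas phase for the dimethoxyboryl member, -0.4 kcal/mol, is lower than that for the 4-fluorophenyl member, 5.2 kcal/mol.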